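How far along its path does the saddle point of this step lie, and does that place go with the class of the step?

At the reactant end of the path, before any bond has started to change, the two molecules are those on the left of this reaction: `C[C:1]#[N+:5][S-:4].COC(=O)O[CH:6]=[C:8](C)C>>COC(=O)O[C@@H:6]1[C:1](C)=[N:5][S:4][C:8]1(C)C`.

The step drawn here, read from left to right, is a 1,3-dipolar cycloaddition of a nitrile sulfide to an alkene.

The nitrile sulfide `C[C:1]#[N+:5][S-:4]` is an open chain of four heavy atoms: a methyl carbon, then C1, N5 and S4. C1 carries the methyl group and is joined to N5 by a triple bond. N5 carries the formal positive charge. S4 stands at the end of the chain, joined to N5 by a single bond, and carries the formal negative charge.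

The alkene `COC(=O)O[CH:6]=[C:8](C)C` has its double bond between C6 and C8, and its two ends bear different groups. C6 bears one hydrogen and one oxygen atom. That oxygen belongs to a methyl carbonate group: it links C6 to a carbonyl carbon, which also bears a methoxy group. C8 bears two methyl groups and no hydrogen.

Two bonds form in this step. C1-C6 joins the carbon end of the chain to the oxygen-bearing carbon of the alkene. S4-C8 joins the sulfur end of the chain to the carbon with the two methyl groups. C6-C8 drops to a single bond. C1-N5 is drawn as a triple bond in the reactant and as a double bond in the product. Both of these remain as bonds, and nothing breaks outright. The formal charges on N5 and S4 are gone in the product as drawn.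

The product `COC(=O)O[C@@H:6]1[C:1](C)=[N:5][S:4][C:8]1(C)C` holds a five-membered ring of three carbons, one nitrogen and one sulfur. Going round this ring, C1 is joined to C6, C6 to C8, C8 to S4, S4 to N5, and N5 back to C1 by the double bond. C1 keeps its methyl group. C6 keeps its hydrogen and the methyl carbonate group, and it is drawn with a defined configuration. C8 keeps its two methyl groups. C6 and C8 each have three neighbours in the alkene and four in the product.

How far a bond has come means the share that it has made of its change in Wiberg bond order between the path's two ends; energies are electronic, at B3LYP-D3(BJ)/def2-SVP, in the gas phase, counted from the complex of the two partners.

The barrier comes to 18.4 kcal/mol, the reaction energy to -29.8 kcal/mol.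

The saddle point has C1-C6 at 2.21 Å (bond order 0.31) and S4-C8 at 2.75 Å (bond order 0.25).

There the two forming bonds have come 30% of their way on the mean; in its class, 410 steps computed alike, the median is 27% and eight of ten lie between 22% and 32%: this step lies inside that span.

Of these steps the half with a reaction energy of -33.6 kcal/mol or under has its saddle points at a median of 26%, the other half at 29%: in this class the bonds have come less far at the saddle points of the more downhill steps; this step is of the less downhill half.

Three classes, computed alike and ordered by their median reaction energies, each with that median and, behind it, the median of how far the bonds have come at its saddle points: this step's class, 410 steps: -33.6 kcal/mol, 27%; a loss of carbon dioxide from a beta-lactone ([2+2] cycloreversion to an alkene), 142 steps: -14.7 kcal/mol, 59%; an electrocyclic ring opening of a cyclobutene, 210 steps: -9.5 kcal/mol, 45%.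

Within 5 points of the median of this step's class: there lie eight of ten or more of its steps, and so much a next step of the class has to allow for; less far the more downhill that next step is. On the same geometries the more reliable ωB97M-V/def2-TZVP gives this step a reaction energy of -39.4 kcal/mol. At ωB97M-V/def2-TZVP the median reaction energy for this step's class would be about -44 kcal/mol in place of -33.6 kcal/mol.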